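At the reactant end of the path stand two separate molecules, `CC[C:5]#[N+:1][O-:9]` and `CC[C:6](C)=[CH2:2]`. In the former, an ethyl group sits on C5, C5 is drawn with a triple bond to N1, N1 bears a formal positive charge, and the terminal O9 bears a formal negative charge. In the latter, the methylene carbon C2 is drawn with a double bond to C6, and C6 carries a methyl and an ethyl group. The product, `CC[C:5]1=[N:1][O:9][C@@:6](C)(CC)[CH2:2]1`, is a ring of five atoms in which C5, N1, O9, C6 and C2 are all members.

Comparing the drawings gives the list of bonds that change. C5-C2 forms and O9-C6 forms; these are the two new bonds that close the ring. C5-N1 drops to a double bond, and C2-C6 drops to a single bond. C6 becomes a carbon with four different neighbours, bonded to O9, C2, the methyl group and the ethyl group. At the transition state the reacting atoms form a ring of five atoms.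

Several questions are left open by the drawings. How many stages does the path have? Where on it does the transition state lie? How high is the barrier? And how do C5-C2 and O9-C6 stand at each end of the stretch in which the bonds change?

Two conventions are needed to follow the path. Throughout, by bond order is meant the Wiberg bond order in the IAO basis. As for energies, what follows is electronic energy at B3LYP-D3(BJ)/def2-SVP in the gas phase wherever nothing else is named, with each barrier counted from the complex of the two partners.

The place to look at the outset is the pair of contacts between the two molecules, from C5 to the methylene carbon and from O9 to the substituted carbon. The calculation finds that at 1% of the stretch of the path in which the bonds change the electronic energy at B3LYP-D3(BJ)/def2-SVP in the gas phase is 10.4 kcal/mol above the complex of the two partners, with C5-C2 at 2.57 Å (bond order 0.06), O9-C6 at 2.64 Å (0.05).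

On the shape of the profile, the path has a single stage. The next thing to look for is its top. In the computed profile, the transition state lies at 28% of the stretch of the path in which the bonds change, and judged by how far the bond changes have come, the transition state is early. The climb to this point comes out as a 15.8 kcal/mol barrier in electronic energy above the complex of the two partners at B3LYP-D3(BJ)/def2-SVP in the gas phase. A single-point evaluation on the same geometries returns an 18.6 kcal/mol barrier in electronic energy above the complex of the two partners at ωB97M-V/def2-TZVP//B3LYP-D3(BJ)/def2-SVP in the gas phase.

How do the two new bonds progress beyond the top? For the carbon-carbon contact, C5-C2 reaches half of its change at 41% of the stretch of the path in which the bonds change. For the oxygen-carbon contact, O9-C6 reaches half of its change at 55% of that stretch.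

What remains is the product end, where the ring is drawn closed and the same two distances are again the thing to inspect. There, at 99% of the stretch of the path in which the bonds change the electronic energy at B3LYP-D3(BJ)/def2-SVP in the gas phase is 30.2 kcal/mol below the complex of the two partners, with C5-C2 at 1.53 Å (bond order 0.98), O9-C6 at 1.63 Å (0.81).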